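Let us start with the bonds, and you can follow them on the labelled reaction `[H]/N=[C:7](\[N:3]=[O:1])[CH:8]=C>>C=[CH:8][N:3]([O-:1])[C:7]#[NH+]`. N3-C8 forms. C7-C8 breaks. That is the skeleton of the step: the vinyl carbon C8 leaves the imine carbon C7 and ends up on the nitroso nitrogen N3, which is already joined to C7.

Look at the reactant `[H]/N=[C:7](\[N:3]=[O:1])[CH:8]=C`. C7 carries three things: the imine nitrogen with its hydrogen, the nitroso group through N3, and the vinyl group through C8. Now look at the product `C=[CH:8][N:3]([O-:1])[C:7]#[NH+]`. N3 holds the vinyl group, the oxygen O1 and C7. What has happened to the formal charges? O1 is drawn with a negative charge, and the terminal nitrogen on C7 with a positive one, while the reactant is drawn with none. N3-O1 drops to a single bond, and the bond from C7 to the terminal nitrogen rises from double to triple.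

What does the saddle point look like? Three of the labelled atoms, N3, C7 and C8, form a ring there, as the vinyl carbon passes from one neighbour to the other. O1 lies outside that ring, and its bond to N3 changes all the same.

So you have a shift of a carbon group between adjacent atoms, through a three-membered ring at the saddle point, to a product drawn with separated charges. How high is such a barrier? And how far does the number depend on the level at which you ask? Before any energy, you need the convention: the level is B3LYP-D3(BJ)/def2-SVP in the gas phase and the energies are given in electronic energy, unless something else is named; a barrier is counted from the minimum at the reactant end of the path.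

The saddle point and the minima on both sides were optimised once only, and every other level is a single point on those structures. Start at the geometry's own level, where the calculation finds a 56.6 kcal/mol barrier in electronic energy above the minimum at the reactant end of the path at B3LYP-D3(BJ)/def2-SVP in the gas phase. The product end of the path comes with a reaction energy in electronic energy between the minima at the two ends of the path at B3LYP-D3(BJ)/def2-SVP in the gas phase that comes to 19.1 kcal/mol.

What if you leave out the dispersion term? You then get a 56.0 kcal/mol barrier in electronic energy above the minimum at the reactant end of the path at B3LYP/def2-SVP//B3LYP-D3(BJ)/def2-SVP in the gas phase. Put as a shift, at B3LYP-D3(BJ)/def2-SVP, in electronic energy, the D3(BJ) dispersion term moves the barrier, counted from the minimum at the reactant end of the path, by 0.6 kcal/mol, which counts as about the same.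

Two levels are still open, and you now turn to them. For the climb you obtain a 56.9 kcal/mol barrier in electronic energy above the minimum at the reactant end of the path at M06-2X/def2-TZVP//B3LYP-D3(BJ)/def2-SVP in the gas phase. Here going from B3LYP-D3(BJ)/def2-SVP to M06-2X/def2-TZVP//B3LYP-D3(BJ)/def2-SVP, in electronic energy in the gas phase, moves the barrier, counted from the minimum at the reactant end of the path, by 0.3 kcal/mol, which counts as about the same. The same level has a reaction energy in electronic energy between the minima at the two ends of the path at M06-2X/def2-TZVP//B3LYP-D3(BJ)/def2-SVP in the gas phase that comes to 20.8 kcal/mol.

One level remains. It yields a 59.2 kcal/mol barrier in electronic energy above the minimum at the reactant end of the path at ωB97M-V/def2-TZVP//B3LYP-D3(BJ)/def2-SVP in the gas phase, and it comes with a reaction energy in electronic energy between the minima at the two ends of the path at ωB97M-V/def2-TZVP//B3LYP-D3(BJ)/def2-SVP in the gas phase that comes to 23.3 kcal/mol. What is the shift this time? Going from B3LYP-D3(BJ)/def2-SVP to ωB97M-V/def2-TZVP//B3LYP-D3(BJ)/def2-SVP, in electronic energy in the gas phase, raises the barrier, counted from the minimum at the reactant end of the path, by 2.6 kcal/mol.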